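Student: When somebody quotes the barrier of this methyl transfer, which number do they mean?

Tutor: Let us begin with the drawn structures. In `CC(C)[O-:3]` the oxygen O3 bears the negative charge and sits on a carbon that carries two methyl groups. In `C[S+:5](C)[CH3:6]` the sulfur S5 bears the positive charge and carries three methyl groups, one of them C6. O3-C6 forms and C6-S5 breaks in the same step, giving `COC(C)C` and `CSC`, both without formal charge.

A forecaster who saw only these structures expected an easy transfer. The forecaster reasoned that the oxygen anion is a strong nucleophile and that an unsubstituted methyl carbon should leave its approach open. It reasoned that the charged sulfur should leave readily as a neutral sulfide. The forecaster thought that the polar medium would stabilise the separated ions, so that some barrier should remain. The forecaster argued that a stronger bond to carbon would replace a weaker one while the charges cancel, so the reaction energy should stay strongly negative.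

Now we need a convention: energies are given in electronic energy at ωB97M-V/def2-TZVP//B3LYP-D3(BJ)/ma-def2-SVP (with p functions on hydrogen) in a conductor-like polarizable continuum model of acetonitrile, unless something else is named, and a barrier is counted from the separated molecules; the geometries were optimised in that medium too. In that convention the saddle point has a barrier of 9.2 kcal/mol in electronic energy above the separated molecules at ωB97M-V/def2-TZVP//B3LYP-D3(BJ)/ma-def2-SVP (with p functions on hydrogen) in a conductor-like polarizable continuum model of acetonitrile. On the climb, the blind forecast of 12.0 kcal/mol for the barrier in electronic energy above the separated molecules at ωB97M-V/def2-TZVP//B3LYP-D3(BJ)/ma-def2-SVP (with p functions on hydrogen) in a conductor-like polarizable continuum model of acetonitrile lies 2.8 kcal/mol over the calculated value. Across the whole step the calculation finds a reaction energy in electronic energy between the separate, relaxed molecules of the two sides at ωB97M-V/def2-TZVP//B3LYP-D3(BJ)/ma-def2-SVP (with p functions on hydrogen) in a conductor-like polarizable continuum model of acetonitrile that comes to -43.8 kcal/mol. The blind forecast of -40.0 kcal/mol for the reaction energy in electronic energy between the separate, relaxed molecules of the two sides at ωB97M-V/def2-TZVP//B3LYP-D3(BJ)/ma-def2-SVP (with p functions on hydrogen) in a conductor-like polarizable continuum model of acetonitrile lies 3.8 kcal/mol over the calculated value.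

Next, change the kind of energy and keep everything else. With the vibrations at their lowest level included, going from electronic energy to electronic energy with zero-point energy at B3LYP-D3(BJ)/ma-def2-SVP (with p functions on hydrogen) in a conductor-like polarizable continuum model of acetonitrile moves the barrier, counted from the separated molecules, by 0.2 kcal/mol, which counts as about the same. With the thermal terms included as well, going from electronic energy to enthalpy at B3LYP-D3(BJ)/ma-def2-SVP (with p functions on hydrogen) in a conductor-like polarizable continuum model of acetonitrile moves the barrier, counted from the separated molecules, by 0.6 kcal/mol, which counts as about the same. Then comes the free energy, where going from electronic energy to free energy (harmonic, 1 atm) at B3LYP-D3(BJ)/ma-def2-SVP (with p functions on hydrogen) in a conductor-like polarizable continuum model of acetonitrile raises the barrier, counted from the separated molecules, by 9.7 kcal/mol. Treating the low modes differently yields a barrier of 20.1 kcal/mol in free energy (low modes after Grimme, 1 atm) above the separated molecules at ωB97M-V/def2-TZVP//B3LYP-D3(BJ)/ma-def2-SVP (with p functions on hydrogen) in a conductor-like polarizable continuum model of acetonitrile. The standard state of a free energy names the concentration or pressure at which every species is taken, and for dissolved species a molar concentration is the usual choice. With that choice the same saddle point shows a barrier of 18.2 kcal/mol in free energy (low modes after Grimme, 1 M) above the separated molecules at ωB97M-V/def2-TZVP//B3LYP-D3(BJ)/ma-def2-SVP (with p functions on hydrogen) in a conductor-like polarizable continuum model of acetonitrile.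

Finally, from where do we count? The two ions can also meet and settle side by side, and that gives a second starting point. Seen from it, the optimised structures give a barrier of 20.7 kcal/mol in electronic energy above the complex of the two partners at ωB97M-V/def2-TZVP//B3LYP-D3(BJ)/ma-def2-SVP (with p functions on hydrogen) in a conductor-like polarizable continuum model of acetonitrile. The Grimme-type free energy from this zero is a barrier of 20.5 kcal/mol in free energy (low modes after Grimme, 1 atm) above the complex of the two partners at ωB97M-V/def2-TZVP//B3LYP-D3(BJ)/ma-def2-SVP (with p functions on hydrogen) in a conductor-like polarizable continuum model of acetonitrile. On the distance between the two zeros at the level of the geometries, counted from the complex of the two partners the barrier in electronic energy at B3LYP-D3(BJ)/ma-def2-SVP (with p functions on hydrogen) in a conductor-like polarizable continuum model of acetonitrile is 8.7 kcal/mol higher than counted from the separated molecules. One caution: in a basis of this size each partner borrows the other's basis functions once the two are close, which lowers the complex and the transition state by a few kcal/mol against the separated molecules (basis-set superposition).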